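Two bonds have to be made in `Fc1ccc([C:5]#[N+:6][O-:8])cc1.[CH:7]#[CH:1]>>Fc1ccc(-[c:5]2[n:6][o:8][cH:1][cH:7]2)cc1`: C5-C7 and O8-C1. Neither reactant holds either of them. C5 carries the fluorinated benzene ring and is joined by a triple bond to N6, which bears the formal plus charge and holds O8, which bears the formal minus charge. C7 and C1 are the two carbons of the triple bond in the other reactant. No bond has to break outright, as drawn: C5-N6, N6-O8 and C7-C1 all remain as connections in the product, where C5, N6, O8, C1 and C7 make up a five-membered ring and the formal charges are gone.

As drawn, from left to right, this step is a 1,3-dipolar cycloaddition of a nitrile oxide to an alkyne. At the transition state the reacting atoms form a ring of five atoms.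

How high is the climb from the separated molecules to that saddle point, and does its height stay the same when the kind of energy or the level of theory changes? Energies are given in electronic energy at ωB97M-V/def2-TZVP//B3LYP-D3(BJ)/def2-SVP in the gas phase and a barrier is counted from the separated molecules, unless something else is named. On that convention the calculation arrives at a barrier of 14.4 kcal/mol in electronic energy above the separated molecules at ωB97M-V/def2-TZVP//B3LYP-D3(BJ)/def2-SVP in the gas phase.

Does the zero-point correction move this number? The vibrations of the structures bring a barrier of 15.1 kcal/mol in electronic energy with zero-point energy above the separated molecules at ωB97M-V/def2-TZVP//B3LYP-D3(BJ)/def2-SVP in the gas phase. At the level of the geometry, going from electronic energy to electronic energy with zero-point energy at B3LYP-D3(BJ)/def2-SVP in the gas phase moves the barrier, counted from the separated molecules, by 0.7 kcal/mol: the two values count as about the same.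

What about enthalpy? The next entry on the ladder is a barrier of 14.3 kcal/mol in enthalpy above the separated molecules at ωB97M-V/def2-TZVP//B3LYP-D3(BJ)/def2-SVP in the gas phase. Once again at the level of the geometry, going from electronic energy to enthalpy at B3LYP-D3(BJ)/def2-SVP in the gas phase moves the barrier, counted from the separated molecules, by 0.1 kcal/mol: the two values count as about the same.

How high does the saddle point stand in free energy? The harmonic treatment yields a barrier of 24.5 kcal/mol in free energy (harmonic, 1 atm) above the separated molecules at ωB97M-V/def2-TZVP//B3LYP-D3(BJ)/def2-SVP in the gas phase. Going from electronic energy to free energy (harmonic, 1 atm) at B3LYP-D3(BJ)/def2-SVP in the gas phase raises the barrier, counted from the separated molecules, by 10.1 kcal/mol.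

Does the handling of the low modes matter? The alternative treatment comes out at a barrier of 24.8 kcal/mol in free energy (low modes after Grimme, 1 atm) above the separated molecules at ωB97M-V/def2-TZVP//B3LYP-D3(BJ)/def2-SVP in the gas phase. Going from electronic energy to free energy (low modes after Grimme, 1 atm) at B3LYP-D3(BJ)/def2-SVP in the gas phase raises the barrier, counted from the separated molecules, by 10.4 kcal/mol.

One choice remains within free energy, the reference state. The standard state of a dissolved species is the reference concentration at which its free energy is counted, in place of a reference pressure. On that footing the harmonic treatment arrives at a barrier of 22.6 kcal/mol in free energy (harmonic, 1 M) above the separated molecules at ωB97M-V/def2-TZVP//B3LYP-D3(BJ)/def2-SVP in the gas phase. The alternative treatment of the low modes reaches a barrier of 22.9 kcal/mol in free energy (low modes after Grimme, 1 M) above the separated molecules at ωB97M-V/def2-TZVP//B3LYP-D3(BJ)/def2-SVP in the gas phase. Going from electronic energy to free energy (harmonic, 1 M) at B3LYP-D3(BJ)/def2-SVP in the gas phase raises the barrier, counted from the separated molecules, by 8.2 kcal/mol. Going from electronic energy to free energy (low modes after Grimme, 1 M) at B3LYP-D3(BJ)/def2-SVP in the gas phase raises the barrier, counted from the separated molecules, by 8.5 kcal/mol.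

What do other levels of theory make of the same structures? Keeping the structures of the saddle point and of the minima on both sides as B3LYP-D3(BJ)/def2-SVP gave them, the barrier in electronic energy above the separated molecules in the gas phase is 10.4 kcal/mol at B3LYP-D3(BJ)/def2-SVP, 8.4 kcal/mol at B3LYP-D3(BJ)/6-31G(d), 11.9 kcal/mol at PBE0-D3(BJ)/def2-TZVP, 15.1 kcal/mol at ωB97X-D/6-311+G(d,p) and 14.4 kcal/mol at ωB97M-V/def2-TZVP.

How does each compare with the level that supplied the geometries? For the smallest basis of the set, with B3LYP-D3(BJ)/def2-SVP as the reference, B3LYP-D3(BJ)/6-31G(d)//B3LYP-D3(BJ)/def2-SVP gives a barrier, counted from the separated molecules, that is 2.0 kcal/mol lower, in electronic energy in the gas phase. Turning to a different functional, with B3LYP-D3(BJ)/def2-SVP as the reference, PBE0-D3(BJ)/def2-TZVP//B3LYP-D3(BJ)/def2-SVP gives a barrier, counted from the separated molecules, that is 1.5 kcal/mol higher, in electronic energy in the gas phase. The last comparison is this: with B3LYP-D3(BJ)/def2-SVP as the reference, ωB97X-D/6-311+G(d,p)//B3LYP-D3(BJ)/def2-SVP gives a barrier, counted from the separated molecules, that is 4.7 kcal/mol higher, in electronic energy in the gas phase.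

Where does the step lead, once C5-C7 and O8-C1 stand in the ring?

The calculation returns a -77.0 kcal/mol reaction energy in electronic energy between the minima at the two ends of the path at B3LYP-D3(BJ)/def2-SVP in the gas phase. It also returns a -81.3 kcal/mol reaction energy in electronic energy between the minima at the two ends of the path at ωB97M-V/def2-TZVP//B3LYP-D3(BJ)/def2-SVP in the gas phase.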